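Look at the groups on the reacting atoms of this step: `C/[C:4]([C:6](=[O:8])[NH2:1])=[C:5](/C)N>>C[C:4](=[C:6]=[O:8])[C:5](C)(N)[NH2:1]`. By its class are meant the steps of two public data sets, computed anew, that share its pattern of bonds formed, broken and changed in order between the same elements. Now read the left side, the reactant. C4 and C5 are joined by a drawn double bond. C4 carries a methyl group and the carbonyl carbon C6 of a primary amide. C5 carries a second methyl group and an amino group, and that amino group has no label. C6 bears the oxygen O8 and the amide nitrogen N1. What is there besides? No ring is drawn on either side, and no formal charge either.

Which bonds change? Go through the labels from left to right. N1 starts on C6 and ends on C5, so C5-N1 forms and C6-N1 breaks. C4-C5 drops to a single bond, and C6-C4 rises to a double bond. What about C6-O8? It is drawn as a double bond on both sides. Does a hydrogen change partners? N1 carries two hydrogens on the left and two on the right, so this is the shift of a whole amino group from one carbon to another.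

What is new on the right? A ketene unit has appeared, with C4 double-bonded to C6 and C6 double-bonded to O8, and C4 keeps its methyl group. C5 is now a saturated carbon bearing its methyl group, two amino groups and C4.

What can you say of the saddle point between these two structures? There, four of the five labelled atoms form a ring: N1, C4, C5 and C6. O8 stands outside that ring.

Both barriers are electronic energies in the gas phase, counted from the minimum at the reactant end of the path, on geometries from B3LYP-D3(BJ)/def2-SVP. This step's barrier is 45.1 kcal/mol at B3LYP/def2-SVP and 45.2 kcal/mol at B3LYP-D3(BJ)/def2-SVP: it moves by +0.1 kcal/mol. Among the 181 steps of its class computed alike the median move is -0.4 kcal/mol; between -1.1 kcal/mol and +0.1 kcal/mol lie eight of ten: this step lies at the upper edge of that span. The class's median move, -0.4 kcal/mol, is small: what counts on a next step of this class computed alike is the allowance: the barrier at B3LYP/def2-SVP with the median added came within 0.7 kcal/mol of the barrier at B3LYP-D3(BJ)/def2-SVP in eight of ten or more of these steps. This step's own sum, 44.7 kcal/mol, misses its barrier at B3LYP-D3(BJ)/def2-SVP by 0.5 kcal/mol: within the allowance; taken as it is, the barrier at B3LYP/def2-SVP misses that at B3LYP-D3(BJ)/def2-SVP by 0.1 kcal/mol; this step is itself among the 181 steps counted.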